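Two bonds matter in `Cc1ccc(-n2c(=O)c3c(c4c5c(sc(=O)[nH]5)c[n:8]c4s3)nc2)cc1.C=C[CH2:5][Br:1]>>c1[n+:8]([CH2:5]C=C)c2c(c3[nH]c(=O)sc13)c1ncn(-c3ccc(C)cc3)c(c1s2)=O.[Br-:1]`: N8-C5 forms and C5-Br1 breaks. In kind, the step is an SN2 attack on an alkyl halide by the ring nitrogen of a pyridine-type ring.

I read the neighbours before anything else. N8 sits in a six-membered ring and carries no hydrogen. One of its ring neighbours is a carbon bearing sulfur, and the other is a carbon bearing hydrogen. C5 carries two hydrogens, the vinyl group and Br1. On the left I count two neutral molecules. On the right N8 bears a formal positive charge and Br1 stands alone as bromide.

That gives me my questions. How long are the two bonds at the transition state? What angle do N8, C5 and Br1 make there? How much of each bond exists there? Which partner gives up charge? How high is the barrier?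

I take them one at a time. In the reactant I have C5-Br1 of length 1.96 Å in the path's first minimum. The optimised structure of the saddle point has 1.88 Å for N8-C5 and 2.61 Å for C5-Br1 at the saddle point. In the product I have an N8-C5 distance of 1.46 Å at the product end.

Now the angle. The three atoms show N8-C5-Br1 at 168° at the saddle point.

Next I need a measure of each bond. Here GFN2-xTB yielded both the charges and the Wiberg bond orders. The computation shows an N8-C5 bond order of 0.44 at the saddle and a C5-Br1 bond order of 0.38.

Now the electrons. I want to know which way charge has moved between the two partners. I note that the substrate has given up charge at the transition state, and the allyl bromide has taken up charge at the saddle point.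

Last comes the height. Now the energy: barriers start from the two partners' complex, in gas-phase free energy (low modes after Grimme, 298 K, 1 atm), if nothing else is said. The origin of the energies and structures is a neural network potential, OrbMol v2. The calculation gives this step a 35.0 kcal/mol barrier. A single initial conformer lies behind the barrier. The potential aims to copy ωB97M-V in def2-TZVPD.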